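Student: What does it do to the barrier of this methyl shift from oxygen to nitrogen if the methyl group on the imine carbon is replaced by an amino group?

Tutor: Begin with the drawings. The 1-iminoethyl member is `[H]/N=C(\C)[N:5](N)[O:9][CH3:8]>>[H]/N=C(\C)[N+:5](N)([O-:9])[CH3:8]`. In the reactant `[H]/N=C(\C)[N:5](N)[O:9][CH3:8]` the nitrogen N5 carries three things: an amino group, the methoxy oxygen O9, and an imine carbon. The methyl carbon C8 hangs on O9. Between reactant and product the bond C8-O9 breaks. The bond C8-N5 forms. N5 and O9 are bonded to each other on both sides, so the three reacting atoms make a ring of three atoms at the saddle point. The product `[H]/N=C(\C)[N+:5]([CH3:8])(N)[O-:9]` is drawn with a formal positive charge on N5 and a formal negative charge on O9.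

The carbamimidoyl member is `[H]/N=C(\N)[N:5](N)[O:9][CH3:8]>>[H]/N=C(\N)[N+:5](N)([O-:9])[CH3:8]`. The one change sits on the imine carbon, which bears an amino group here and a methyl group in the 1-iminoethyl member. That carbon is bonded directly to N5, an atom that takes on a new bond, and the varied group itself stands one atom beyond it.

What would one expect from the structures alone? The forecaster pictured N5 as the nucleophile that takes on positive character at the transition state. The forecaster reasoned that whatever leaves the lone pair on N5 available should help the step. It thought that the imine double bond would draw on that lone pair in the 1-iminoethyl member. It reasoned that the extra amino group would compete for the same conjugation, and that it would also help to spread the growing positive charge. The forecaster argued that the varied group acts only through conjugation, so it expected the effect on the barrier to stay limited in size.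

Now the energies, with their convention set down once: unless something else is named, an energy here is an electronic energy at B3LYP-D3/TZVP in the gas phase, and a barrier is counted from the reactant as the data set optimised it on its own. The energies are the RGD1 data set's own, at B3LYP-D3/TZVP; the set assigned each saddle point to its reaction with a trained classifier and reports no path followed from any of them at a DFT level; bond orders and charges are ours, at B3LYP-D3(BJ)/def2-SVP on the data set's geometries.

For the two barriers the calculation gives this result: the barrier in electronic energy at B3LYP-D3/TZVP in the gas phase (above the reactant as the data set optimised it on its own) of the 1-iminoethyl member lies 2.9 kcal/mol above that of the carbamimidoyl member. On which member it is: the blind forecast that the carbamimidoyl member would have the lower barrier holds: the barrier in electronic energy at B3LYP-D3/TZVP in the gas phase (above the reactant as the data set optimised it on its own) for the carbamimidoyl member, 71.2 kcal/mol, is lower than that for the 1-iminoethyl member, 74.1 kcal/mol. On the size of the gap: the blind forecast of 2.0 kcal/mol for the gap by which the carbamimidoyl member would lie below the other, both barriers taken in electronic energy at B3LYP-D3/TZVP in the gas phase (above the reactant as the data set optimised it on its own), came out 0.9 kcal/mol too small, which counts as a hit.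

Next set the two saddle points side by side. A word on terms: by bond order is meant the Wiberg bond order in the IAO basis, at B3LYP-D3(BJ)/def2-SVP on the data set's geometries. For the two changing bonds the calculation finds that the two members are about the same in the mean share of their change in bond order that the two forming and breaking bonds have made, the share of its change in bond order that C8-N5 has made, the share of its change in bond order that C8-O9 has made and the synchronicity, all at the transition state. On the position of the saddle point between the two sides, the transition state is central in both members.

What remains is the product side, and there the calculation finds that the reaction energy in electronic energy at B3LYP-D3/TZVP in the gas phase (between the molecules of the two sides, each as the data set optimised it on its own) for the carbamimidoyl member, 11.6 kcal/mol, is lower than that for the 1-iminoethyl member, 17.4 kcal/mol.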